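`CCO[C@:1]1(C)[CH:6]=[CH:7][O:5]1`

O5-C1 has to break in `CCO[C@:1]1(C)[CH:6]=[CH:7][O:5]1>>CCO/[C:1](C)=[CH:6]/[CH:7]=[O:5]`, and no other bond goes outright. C6-C1 rises to a double bond, O5-C7 rises to a double bond, and C7-C6 drops to a single bond. Does the drawing really say so? The reactant on the left holds a four-membered ring with one oxygen in it. C1 carries the ethoxy group and the methyl group, and it is joined to O5 and C6. C6 and C7 share the ring's double bond, and C7 is joined to O5. On the right the ring is gone: the chain runs from C1 through C6 and C7 to O5, and C1 keeps both of its groups. O5 starts with two single bonds, to C1 and to C7, and it ends with one double bond, to C7. C7 carries one hydrogen on both sides and ends as the carbon of an aldehyde group.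

The step drawn here, read from left to right, is a four-electron ring opening of a 2H-oxete.

A name is only a name. The terms of the calculation come next: the level is B3LYP-D3(BJ)/def2-SVP in the gas phase and the energies are given in electronic energy, unless something else is named; a barrier is counted from the minimum at the reactant end of the path. For the bonds, the bond orders are of Wiberg's kind, in the IAO basis and the charges are IAO charges.

Does anything stop between the two ends, some intermediate with O5 and C1 parted and the chain unfinished? The path runs in one stage.

How high is the pass between the ring and the chain? The calculation finds a barrier of 8.9 kcal/mol in electronic energy above the minimum at the reactant end of the path at B3LYP-D3(BJ)/def2-SVP in the gas phase. Right beside it stands a barrier of 12.2 kcal/mol in electronic energy above the minimum at the reactant end of the path at ωB97M-V/def2-TZVP//B3LYP-D3(BJ)/def2-SVP in the gas phase.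

Where on the path does that pass lie, judged by the bonds and taken on nobody's word? The transition state comes at 63% of the stretch of the path in which the bonds change, and judged by how far the bond changes have come, the transition state is late.

And O5-C1, the one bond that goes outright: at what point does it reach the midpoint of its change? O5-C1 reaches half of its change at 49% of the stretch of the path in which the bonds change.

How long is O5-C1 at the top of the pass, and what is left of its bond order? 63% into the stretch of the path in which the bonds change, the electronic energy at B3LYP-D3(BJ)/def2-SVP in the gas phase stands at 8.9 kcal/mol above the minimum at the reactant end of the path; O5-C1 is 2.11 Å long (bond order 0.33).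

Is O5-C1 gone by the close of the stretch, or does something of it remain? 98% into that stretch the energy stands at 4.3 kcal/mol; O5-C1 is 2.36 Å long (bond order 0.11).

The point at 98% of that stretch is not the path's end: its energy stands 34.8 kcal/mol above the minimum at the product end of the path. The step comes out with a -30.5 kcal/mol reaction energy in electronic energy between the minima at the two ends of the path at B3LYP-D3(BJ)/def2-SVP in the gas phase.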